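Notes to self on this cycloaddition, starting from the drawings. The three-atom partner is `COC(=O)[N-:1][N+:3](C)=[CH2:6]`. N1 carries the formal negative charge and is bonded to the carbonyl carbon of a methyl ester group on one side and to N3 on the other. N3 carries the formal positive charge, holds a methyl group, and is drawn with a double bond to C6, a methylene end with nothing but hydrogens on it. The other partner is `[CH:4]#[CH:2]`, plain acetylene: C4 and C2 each carry one hydrogen and are joined by a triple bond.

The product is `COC(=O)[N:1]1[N:3](C)[CH2:6][CH:4]=[CH:2]1`, a five-membered ring. Reading the whole change from `COC(=O)[N-:1][N+:3](C)=[CH2:6].[CH:4]#[CH:2]>>COC(=O)[N:1]1[N:3](C)[CH2:6][CH:4]=[CH:2]1`: C6-C4 forms and N1-C2 forms. C6-N3 drops to a single bond. C4-C2 is a triple bond on the left and a double bond on the right. Both formal charges are gone in the product, and the ester group and the methyl group stay where they were, on N1 and N3.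

Questions to carry along the path. Where do the four reacting atoms stand at the reactant end of the bond-changing stretch, and what has the energy done there? Is there an intermediate, or is it one pass? Where does the transition state lie, and how high is it? At which point does each new bond reach the midpoint of its change? Where does the path end up?

Two conventions, so the numbers mean something when I reread this. For the energies: energies are given in electronic energy at B3LYP-D3(BJ)/def2-SVP in the gas phase, unless something else is named, and a barrier is counted from the complex of the two partners. For the bonding measures: by bond order is meant the Wiberg bond order in the IAO basis, by charge the IAO charge.

Reactant end. The things to look at are the two gaps, methylene carbon to one alkyne carbon and anionic nitrogen to the other. 1% into the stretch of the path in which the bonds change, the electronic energy at B3LYP-D3(BJ)/def2-SVP in the gas phase stands at 4.3 kcal/mol above the complex of the two partners; C6-C4 is 2.78 Å long (bond order 0.06), N1-C2 is 2.55 Å long (0.07).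

On the shape of the profile, the path has a single stage.

Next, the top. In the calculation, the transition state comes at 34% of the stretch of the path in which the bonds change. Again the two gaps and their bond orders are what to read at that spot: 34% into the stretch of the path in which the bonds change, the electronic energy at B3LYP-D3(BJ)/def2-SVP in the gas phase stands at 8.8 kcal/mol above the complex of the two partners; C6-C4 is 2.32 Å long (bond order 0.28), N1-C2 is 2.24 Å long (0.25). As a verdict on its position, judged by how far the bond changes have come, the transition state is early.

The height of that top is a barrier in electronic energy above the complex of the two partners at B3LYP-D3(BJ)/def2-SVP in the gas phase that comes to 8.8 kcal/mol. A single-point energy on the same geometries yields a barrier in electronic energy above the complex of the two partners at ωB97M-V/def2-TZVP//B3LYP-D3(BJ)/def2-SVP in the gas phase that comes to 11.8 kcal/mol.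

Now the midpoints of the two new bonds, each taken on its own. For the carbon-carbon one, C6-C4 reaches half of its change at 50% of the stretch of the path in which the bonds change. For the nitrogen-carbon one, N1-C2 reaches half of its change at 57% of that stretch.

Product end. What to check here is whether the two contacts have the lengths and bond orders of ordinary ring bonds, and where the energy stands relative to the starting complex. 99% into the stretch of the path in which the bonds change, the electronic energy at B3LYP-D3(BJ)/def2-SVP in the gas phase stands at 51.8 kcal/mol below the complex of the two partners; C6-C4 is 1.55 Å long (bond order 0.99), N1-C2 is 1.52 Å long (0.99).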